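Let us look at what sits on the reacting atoms in `CC[C:4](=[O:7])[CH-:2][N+:8]#[C:9]C1CCCC1>>CC[c:4]1[o:7][c:9](C2CCCC2)[n:8][cH:2]1`. On the left, C4 is a carbonyl carbon: it carries an ethyl group and is double-bonded to O7. Its other neighbour, C2, carries one hydrogen and the formal negative charge. C2 is bonded to N8, which has the formal positive charge and is triple-bonded to C9, and C9 carries the cyclopentyl group. The step drawn here, read from left to right, is a ring closure of a C-acyl nitrile ylide to an oxazole. The one bond that forms as drawn is C9-O7, and it closes a five-membered ring of C2, C4, O7, C9 and N8. Reading the right side, C4-O7 drops to a single bond and C2-C4 rises to a double bond, while C9-N8 is drawn triple on the left and double on the right.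

What does that closure cost, and what does the ring return? And how far do those numbers differ from level to level? The saddle point and the minima on both sides were optimised at B3LYP-D3(BJ)/def2-SVP in the gas phase, and every other level here is a single point on those geometries.

Now we need a convention: unless something else is named, an energy here is an electronic energy at B3LYP-D3(BJ)/def2-SVP in the gas phase and a barrier is counted from the reactant at its lowest located minimum. The calculation finds a 2.2 kcal/mol barrier in electronic energy above the reactant at its lowest located minimum at B3LYP-D3(BJ)/def2-SVP in the gas phase. Between the two ends of the step stands a -37.6 kcal/mol reaction energy in electronic energy between the reactant and the product, each at its lowest located minimum at B3LYP-D3(BJ)/def2-SVP in the gas phase.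

We keep the geometries and change the basis set, and the single points give a 2.1 kcal/mol barrier in electronic energy above the reactant at its lowest located minimum at B3LYP-D3(BJ)/def2-TZVP//B3LYP-D3(BJ)/def2-SVP in the gas phase. How far is that from our starting value? Going from B3LYP-D3(BJ)/def2-SVP to B3LYP-D3(BJ)/def2-TZVP//B3LYP-D3(BJ)/def2-SVP, in electronic energy in the gas phase, moves the barrier, counted from the reactant at its lowest located minimum, by 0.1 kcal/mol: the two values count as about the same. For the two ends of the step we now have a -35.9 kcal/mol reaction energy in electronic energy between the reactant and the product, each at its lowest located minimum at B3LYP-D3(BJ)/def2-TZVP//B3LYP-D3(BJ)/def2-SVP in the gas phase.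

The next level on the board is M06-2X/6-31G(d), which differs from our starting level in functional and in basis set at once. On the same geometries we read a 2.5 kcal/mol barrier in electronic energy above the reactant at its lowest located minimum at M06-2X/6-31G(d)//B3LYP-D3(BJ)/def2-SVP in the gas phase. We ask the same question of this value. Going from B3LYP-D3(BJ)/def2-SVP to M06-2X/6-31G(d)//B3LYP-D3(BJ)/def2-SVP, in electronic energy in the gas phase, moves the barrier, counted from the reactant at its lowest located minimum, by 0.3 kcal/mol: the two values count as about the same. The two ends of the step stand apart by a -47.3 kcal/mol reaction energy in electronic energy between the reactant and the product, each at its lowest located minimum at M06-2X/6-31G(d)//B3LYP-D3(BJ)/def2-SVP in the gas phase. Outside that comparison, ωB97M-V/def2-TZVP, which benchmarks usually find more accurate, gives this step a reaction energy of -46.3 kcal/mol on the same geometries.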